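`CC(C)(C)[C@@H:1]([CH2:2][N+](=O)[O-])[O:9][CH:8]=[O:5]>>CC(C)(C)/[CH:1]=[CH:2]\[N+](=O)[O-].[O:9]=[CH:8][OH:5]`

`O=[N+]([O-])[CH2:2][C@H:1](C(F)(F)F)[O:9][CH:8]=[O:5]>>[OH:5][CH:8]=[O:9].O=[N+]([O-])/[CH:2]=[CH:1]\C(F)(F)F`

One class holds both reactions shown: taken from left to right as drawn, either one is an ester pyrolysis (syn elimination of an acid from a carboxylic or carbonic ester).

A single group separates the two structures: the tert-butyl member carries a tert-butyl group on C1 where the trifluoromethyl member carries a trifluoromethyl group. The left-hand side of each reaction is one molecule, a two-carbon chain in which C1 bears that group, a hydrogen and the formate oxygen O9, while C2 bears the nitro group and two hydrogens, among them H2. O9 is bonded to the formyl carbon C8, which is double-bonded to O5. The right-hand side is two molecules: a nitroalkene built on C1 and C2, and formic acid made up of C8, O9, O5 and H2. Both members change alike. The bond H2-O5 forms. H2-C2 and C1-O9 break. C2-C1 rises to a double bond, O9-C8 rises to a double bond, and C8-O5 drops to a single bond. On the left-hand side the changed group sits directly on C1, an atom whose bonds change, and next to C2. On the right-hand side it is a substituent on C1 of the nitroalkene, at the new double bond, and formic acid contains none of it.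

Either member's reaction energy is a difference between the separate, relaxed molecules of the two sides: right-hand side less left-hand side; the same structures, those optimised at B3LYP-D3(BJ)/def2-SVP, are used at both levels; only the level changes; the reaction energies stay electronic and in the gas phase; which member has the lower, that is the more negative, reaction energy is said only for differences above 1.0 kcal/mol. The reaction energies at B3LYP-D3(BJ)/def2-SVP are 23.6 kcal/mol (the tert-butyl member) and 27.2 kcal/mol (the trifluoromethyl member); the tert-butyl member's reaction energy is the lower of the two, by 3.6 kcal/mol. Taken at ωB97M-V/def2-TZVP, the reaction energy is 22.5 kcal/mol in the tert-butyl member's case and 25.1 kcal/mol in the trifluoromethyl member's; the difference comes to 2.6 kcal/mol, and the lower value belongs to the tert-butyl member. The difference, the trifluoromethyl member's reaction energy less the tert-butyl member's, is what a formal exchange would cost or give: the trifluoromethyl member's reaction forwards together with the tert-butyl member's backwards. The tert-butyl member's reaction energy shifts by -1.1 kcal/mol between B3LYP-D3(BJ)/def2-SVP and ωB97M-V/def2-TZVP; the trifluoromethyl member's shifts by -2.1 kcal/mol; the difference between the two changes by 1.0 kcal/mol, from +3.6 kcal/mol to +2.6 kcal/mol. In this class, where 202 pairs of 216 reactions are counted, 0.7 kcal/mol is the median size of a difference's change, 1.5 kcal/mol that of a reaction energy's shift; in eight pairs out of ten the change is 1.9 kcal/mol or less; ranking is possible at B3LYP-D3(BJ)/def2-SVP for 128 pairs: at ωB97M-V/def2-TZVP the ranking comes out the same in 105, opposite in none, too close to call in 23; this pair is one of the pairs counted for the class. On a further pair from this class, estimate the difference at ωB97M-V/def2-TZVP by the one at B3LYP-D3(BJ)/def2-SVP; eight times out of ten the two lie within 1.9 kcal/mol; the ranking is kept in 105 of 128 ranked pairs; one reaction energy alone shifts by 1.5 kcal/mol in the median, at least double the 0.7 kcal/mol of a difference; agreement between the two settings is counted; the accuracy of either level is a separate matter. In this pair the difference changes by 1.0 kcal/mol, within the rule's 1.9 kcal/mol; the tert-butyl member stays the lower member, at B3LYP-D3(BJ)/def2-SVP and at ωB97M-V/def2-TZVP.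

How often such an estimate holds was counted on some computed cases of the class; for further cases it may hold less often.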